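`c1ccc(-[c:1]2[n:3][n:10][cH:8][n:5][n:6]2)nc1.CO[C:7]#[CH:9]`

The six-membered ring on the left of the drawing holds four nitrogens and two carbons. C1 carries a pyridyl ring, and C8 carries a hydrogen. N3 and N6 stand next to C1, N10 and N5 next to C8. The alkyne partner has a methoxy group on C7 and a hydrogen on C9.

Drawn out, the step is `c1ccc(-[c:1]2[n:3][n:10][cH:8][n:5][n:6]2)nc1.CO[C:7]#[CH:9]>>CO[C:7]1=[CH:9][C@H:8]2[N:10]=[N:3][C@:1]1(c1ccccn1)[N:6]=[N:5]2`.

As drawn, from left to right, this step is a Diels-Alder reaction of an azine with an alkyne.

Two bonds form, C1-C7 and C8-C9. N3-N10 and N6-N5 rise to double bonds, and C7-C9 is a double bond in the drawn product.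

How high should the climb be? The forecaster reasoned that the methoxy group on C7 would donate strongly into the alkyne and raise its occupied level. It reasoned that the pyridyl group and the four ring nitrogens would keep the empty level of the ring low, so that the frontier gap should be small. The forecaster expected the alkyne to pay for bending all the same, and the ring should lose its slight stabilisation in the transition state.

How much energy should the step give back? The forecaster argued that the new carbon-carbon single bonds should outweigh the lost pi bonds, and that the ring stabilisation would be cheap to lose. It expected a release of energy on the electronic surface, with the bridged product and its two azo units giving some of the gain back.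

What does the saddle point cost? For all that comes next, energies are given in electronic energy at ωB97M-V/def2-TZVP//B3LYP-D3(BJ)/def2-SVP in the gas phase and a barrier is counted from the separated molecules, unless something else is named. The calculation gives a 14.5 kcal/mol barrier above the separated molecules, in electronic energy at ωB97M-V/def2-TZVP//B3LYP-D3(BJ)/def2-SVP in the gas phase. On that height, the blind forecast of 17.0 kcal/mol for the barrier in electronic energy above the separated molecules at ωB97M-V/def2-TZVP//B3LYP-D3(BJ)/def2-SVP in the gas phase was 2.5 kcal/mol too high.

How does the figure change with the kind of energy? With zero-point energy the saddle point stands at a 15.6 kcal/mol barrier above the separated molecules, in electronic energy with zero-point energy at ωB97M-V/def2-TZVP//B3LYP-D3(BJ)/def2-SVP in the gas phase. Enthalpy brings a 14.9 kcal/mol barrier above the separated molecules, in enthalpy at ωB97M-V/def2-TZVP//B3LYP-D3(BJ)/def2-SVP in the gas phase. Free energy brings a 28.9 kcal/mol barrier above the separated molecules, in free energy (harmonic, 1 atm) at ωB97M-V/def2-TZVP//B3LYP-D3(BJ)/def2-SVP in the gas phase. Treating the low modes after Grimme brings a 29.3 kcal/mol barrier above the separated molecules, in free energy (low modes after Grimme, 1 atm) at ωB97M-V/def2-TZVP//B3LYP-D3(BJ)/def2-SVP in the gas phase.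

Which standard state applies? The standard state of a free energy for dissolved molecules is a fixed molar concentration in place of a fixed pressure. At that state the harmonic treatment gives a 27.0 kcal/mol barrier above the separated molecules, in free energy (harmonic, 1 M) at ωB97M-V/def2-TZVP//B3LYP-D3(BJ)/def2-SVP in the gas phase. The low modes after Grimme give a 27.4 kcal/mol barrier above the separated molecules, in free energy (low modes after Grimme, 1 M) at ωB97M-V/def2-TZVP//B3LYP-D3(BJ)/def2-SVP in the gas phase.

Where does the step lead? The path ends in a reaction energy that comes to -37.7 kcal/mol between the minima at the two ends of the path, in electronic energy at ωB97M-V/def2-TZVP//B3LYP-D3(BJ)/def2-SVP in the gas phase. The same ends also show a reaction energy that comes to -34.3 kcal/mol between the minima at the two ends of the path, in electronic energy at B3LYP-D3(BJ)/def2-SVP in the gas phase. The step also has a reaction energy that comes to -48.2 kcal/mol between the separate, relaxed molecules of the two sides, in electronic energy at ωB97M-V/def2-TZVP//B3LYP-D3(BJ)/def2-SVP in the gas phase. The blind forecast of -36.0 kcal/mol for the reaction energy in electronic energy between the separate, relaxed molecules of the two sides at ωB97M-V/def2-TZVP//B3LYP-D3(BJ)/def2-SVP in the gas phase was 12.2 kcal/mol too high.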